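A: Faced with `COc1cc[n:7][c:1]([N:2]=[N+:6]=[N-:4])c1>>COc1cc[n:7]2[c:1](c1)[n:2][n:6][n:4]2`, the forecaster thought that the terminal azide nitrogen N4 would close onto the ring nitrogen N7.

B: What do we call this step?

A: The step drawn here, read from left to right, is an azide-tetrazole ring closure.

B: And what does the drawing give us, atom by atom?

A: N7 and N4 are unbonded on the left and bonded on the right. The new bond closes a five-membered ring of N7, C1, N2, N6 and N4, fused to the six-membered ring. The methoxy group stands on the ring carbon para to N7.

B: Which end did the forecaster treat as the active partner?

A: It reasoned that N7 would act as the nucleophile and push its lone pair into the azide terminus. The forecaster argued that anything raising the electron density on N7 would ease the closure.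

B: Where does the methoxy group come in?

A: The forecaster reasoned that the methoxy group would donate into the ring and enrich N7. That donation should make the closure somewhat easier. The forecaster thought the effect would be moderate.

B: And the geometry at the top of the climb?

A: The forecaster pictured the azide needing only to bend and approach. It expected a long N7-N4 distance at the transition state, with no strong bond needed yet. The forecaster guessed one figure for the barrier and one for that distance. It concluded that the transition state would be central.

B: Before any number, what is the footing of the calculation?

A: Energies are given in free energy (low modes after Grimme, 1 atm) at ωB97M-V/def2-TZVP//B3LYP-D3(BJ)/def2-SVP in the gas phase, unless something else is named, and a barrier is counted from the reactant at its lowest located minimum.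

B: How high is the climb, then?

A: The calculation gives a 19.8 kcal/mol barrier in free energy (low modes after Grimme, 1 atm) above the reactant at its lowest located minimum at ωB97M-V/def2-TZVP//B3LYP-D3(BJ)/def2-SVP in the gas phase. The blind forecast of 17.5 kcal/mol for the barrier in free energy (low modes after Grimme, 1 atm) above the reactant at its lowest located minimum at ωB97M-V/def2-TZVP//B3LYP-D3(BJ)/def2-SVP in the gas phase came out 2.3 kcal/mol too low.

B: And the step as a whole?

A: For the two sides of the step, the calculation has a reaction energy in free energy (low modes after Grimme, 1 atm) between the separate, relaxed molecules of the two sides at ωB97M-V/def2-TZVP//B3LYP-D3(BJ)/def2-SVP in the gas phase that comes to -2.5 kcal/mol.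

B: Now the new bond. What are its distances?

A: The finished ring shows an N7-N4 distance of 1.36 Å at the product end of the path. The optimised saddle point has an N7-N4 distance of 1.99 Å at the transition state. The forecast of 2.08 Å for N7-N4 came out 0.09 Å too long, which counts as a hit.

B: What about the electrons on the two reacting nitrogens?

A: The bond orders are of Wiberg's kind, in the IAO basis and the charges are IAO charges, at B3LYP-D3(BJ)/def2-SVP. The ring nitrogen shows a charge of -0.34 e on N7 at the reactant end of the path and a charge of -0.20 e on N7 at the transition state. The azide terminus shows a charge of -0.13 e on N4 at the reactant end of the path and a charge of -0.07 e on N4 at the transition state.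

B: And the bonding at the saddle point?

A: The computed structure carries a bond order of 0.44 for N7-N4, a bond order of 1.17 for C1-N2 and a bond order of 2.10 for N6-N4. N7-N4 has covered 36% of the way to its product bond order. Along the path the bonds change in one stage.

B: Where on the path does the saddle point lie?

A: The blind forecast that the transition state would be central does not hold: the transition state is early.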